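Groups at the reacting atoms come off the drawing, `Cl[C:8]#[N+:7][N-:5]c1ccccc1.N#CC[CH:6]=[CH2:3]>>N#CC[C@H:6]1[C:8](Cl)=[N:7][N:5](c2ccccc2)[CH2:3]1`: C8 carries a chlorine atom, N5 carries a phenyl ring, and N7, between them, carries no substituent. On the alkene, C6 bears one hydrogen and a cyanomethyl group, and C3 is a methylene end with two hydrogens. The step drawn here, read from left to right, is a 1,3-dipolar cycloaddition of a nitrile imine to an alkene.

On the left, `Cl[C:8]#[N+:7][N-:5]c1ccccc1` is an open chain of three atoms, with a carbon-nitrogen triple bond from C8 to N7 and a single bond from N7 to N5. It is drawn with formal charges, plus on N7 and minus on N5, and is neutral overall. Its partner, `C=CCC#N`, is a nitrile with a terminal carbon-carbon double bond, linked to the cyano group through one methylene carbon. The right side holds a single molecule, `N#CC[C@@H]1CN(c2ccccc2)N=C1Cl`, a five-membered ring with two neighbouring nitrogen atoms.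

Two bonds form, C8-C6 and N5-C3. C6-C3 drops to a single bond, and the triple bond of the chain is drawn as a carbon-nitrogen double bond in the product. The drawing pairs the chlorine-bearing carbon with the substituted alkene carbon, and the phenyl-bearing nitrogen with the methylene end. The formal charges are gone on the product side, where N5 has three single bonds, to N7, C3 and the phenyl ring. C6 is a stereocentre in the product, with hydrogen, the cyanomethyl group, C8 and C3 as its four neighbours, and one enantiomer is drawn.

A reaction energy is the difference between the separate, relaxed molecules of the two sides; the energies are electronic, in the gas phase; both levels are run on one set of geometries, from B3LYP-D3(BJ)/def2-SVP. At B3LYP/def2-SVP this step's reaction energy is -63.3 kcal/mol; at B3LYP-D3(BJ)/def2-SVP it is -71.0 kcal/mol; the shift is -7.7 kcal/mol. Among the 323 steps counted for this class, the shift has a median of -7.1 kcal/mol, eight of ten from -9.2 kcal/mol to -5.6 kcal/mol; this step is among those counted and lies inside that span. For a further step of this class, the reaction energy at B3LYP-D3(BJ)/def2-SVP is estimated as the one at B3LYP/def2-SVP less 7.1 kcal/mol, allowing 2.1 kcal/mol, as far as that span reaches from the median; what the margin covers is the shift's spread among the counted steps, not the error of either level. Worked on this step, -63.3 kcal/mol less 7.1 kcal/mol makes -70.4 kcal/mol, where B3LYP-D3(BJ)/def2-SVP gives -71.0 kcal/mol; the difference, 0.6 kcal/mol, is inside the margin.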